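We start at the reactant end of the path and put the whole step on the board: `[N-:4]=[N+:7]=[O:3].COC[C:6]1=[CH:9]CCCC1>>COC[C@@:6]12CCCC[C@@H:9]1[N:4]=[N:7][O:3]2`. On the left we have a chain of three atoms, N4, N7 and O3, with N7 in the middle. N7 carries the formal plus charge and N4 the formal minus charge, and N7 is drawn with a double bond to each neighbour. On the right we have a ring of six carbons with one double bond in it. That double bond is C6-C9. C6 carries the methoxymethyl group and has no hydrogen; C9 carries one hydrogen.

Now we read across to the right-hand side. O3-C6 forms and N4-C9 forms, so the two ends of the chain land on the two ends of the double bond. C6-C9 drops to a single bond, and O3-N7 drops to a single bond. N4-N7 is drawn double on both sides. N7 takes on no new partner. The new ring runs from O3 through N7, N4, C9 and C6 back to O3, and it shares C6-C9 with the old ring of carbons. The methoxymethyl group stays on C6 throughout.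

As drawn, from left to right, this step is a 1,3-dipolar cycloaddition of nitrous oxide to an alkene. Along the path the bonds change in one stage.

Two conventions go on the board next. The setting, unless another is named: electronic energy, B3LYP-D3(BJ)/def2-SVP, the gas phase, with a barrier measured from the complex of the two partners. By bond order is meant the Wiberg bond order in the IAO basis.

Now we walk the path, and we keep our eyes on two pairs of atoms, O3 with C6 and N4 with C9. 23% of the way along the stretch of the path in which the bonds change, the electronic energy at B3LYP-D3(BJ)/def2-SVP in the gas phase lies 24.8 kcal/mol above the complex of the two partners; O3-C6 measures 2.28 Å (bond order 0.14), N4-C9 measures 2.22 Å (0.20).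

Where on this path does the transition state lie? The transition state lies at 45% of the stretch of the path in which the bonds change. How far have the two forming bonds come at that point? The two forming bonds have made 41% of their change in bond order at the transition state, on average: by that measure (under 40% early, over 60% late) it is central; where it lies on the way, in per cent of the stretch, is another measure. And how high is the transition state? The calculation finds a barrier of 28.9 kcal/mol at B3LYP-D3(BJ)/def2-SVP in the gas phase, in electronic energy, above the complex of the two partners. Beside it stands a barrier of 32.9 kcal/mol at ωB97M-V/def2-TZVP//B3LYP-D3(BJ)/def2-SVP in the gas phase, in electronic energy, above the complex of the two partners.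

Then we return to the same pairs, O3 with C6 and N4 with C9. 77% of the way along the stretch of the path in which the bonds change, the electronic energy at B3LYP-D3(BJ)/def2-SVP in the gas phase lies 17.8 kcal/mol above the complex of the two partners; O3-C6 measures 1.82 Å (bond order 0.63), N4-C9 measures 1.67 Å (0.82). The point at 77% of that stretch is not the path's end: its energy stands 18.6 kcal/mol above the minimum at the product end of the path. For the step as a whole we have a reaction energy of -0.8 kcal/mol at B3LYP-D3(BJ)/def2-SVP in the gas phase, in electronic energy, between the minima at the two ends of the path.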